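Let us put the step on the board: `C1C[N+:4]([O-:9])=[CH:8]C1.C[C:2](C=O)=[CH2:3]>>C[C@@:2]1(C=O)[C@H:8]2CCC[N:4]2[O:9][CH2:3]1`.

The forecaster thought straight away about the two unlike ends of the double bond. As drawn, from left to right, this step is a 1,3-dipolar cycloaddition of a nitrone to an alkene. Partner A is `[O-:9][N+:4]1=[CH:8]CCC1`, which bears N4, C8 and O9, and partner B is `[CH2:3]=[C:2](C)C=O`, which bears C2 and C3.

Let us read the drawing slowly. Partner A is a five-membered ring. In it, C8 is double-bonded to N4, which carries the formal positive charge, and O9 sits on N4 with the formal negative charge. In partner B, C2 bears a methyl group and a formyl group, and C3 is a bare methylene end. C8-C2 and O9-C3 are the two bonds that form. C8-N4 drops to a single bond. C2-C3 drops to a single bond as well. The product, as drawn, holds two five-membered rings that share a bond.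

The forecaster reasoned that C2 would be the harder end to reach, since it would carry two groups. It expected the terminal carbon C3 to be the electrophilic end of the conjugated aldehyde, and it reasoned that O9 should bind there with ease. The oxygen was thought to carry the larger share of the filled orbital of the dipole. From the structures one would therefore expect a clearly shorter O9-C3 and a longer C8-C2 at the transition state. The forecaster expected the formyl group to lower the empty orbital of the alkene, which should ease the climb. It reasoned that counting from the complex of the two partners would add to the barrier. The forecaster pictured both forming bonds still short of their final lengths and the oxygen-carbon bond already partly made. It concluded that the transition state would be central.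

Now we turn to the calculation, and to the geometry of the saddle point. The path has a single stage. The optimised structure has a C8-C2 distance of 2.29 Å at the transition state. The forecast of 2.42 Å for C8-C2 is 0.13 Å longer than the calculated value and counts as a hit. The other forming bond shows an O9-C3 distance of 1.81 Å. The forecast of 2.02 Å for O9-C3 is 0.21 Å longer than the calculated value. Once the ring has closed, the calculation has a C8-C2 distance of 1.56 Å at the product end of the path and an O9-C3 distance of 1.41 Å.

Lengths are one measure, and electrons are another. By bond order is meant the Wiberg bond order in the IAO basis, by charge the IAO charge, at B3LYP-D3(BJ)/def2-SVP. On the same saddle point we have C8-C2 with a bond order of 0.33 at the transition state and O9-C3 with a bond order of 0.55. The bonds of the old framework stand as C8-N4 with a bond order of 1.35, C2-C3 with a bond order of 1.31 and O9-N4 with a bond order of 1.14. How far along are the two forming bonds? C8-C2 stands at 34% of its change in bond order, and O9-C3 stands at 55% of its change in bond order. On average the two forming bonds stand at 45% of their change in bond order, with a synchronicity of 0.77 at the transition state. The blind forecast that the transition state would be central holds: the saddle point is central. Between the partners, partner A has given up 0.12 e of charge at the transition state, and partner B has taken up 0.12 e of charge at the transition state.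

Now the energies, and one convention before them: unless something else is named, barriers are counted from the complex of the two partners and given in electronic energy, in the gas phase, at PBE0-D3(BJ)/def2-TZVP//B3LYP-D3(BJ)/def2-SVP. The transition state computed for this step is the exo one. The ring closure comes with a reaction energy of -16.2 kcal/mol at PBE0-D3(BJ)/def2-TZVP//B3LYP-D3(BJ)/def2-SVP in the gas phase, in electronic energy, between the minima at the two ends of the path. The cost of reshaping each partner enters here: the 17.6 kcal/mol of electronic energy to distort partner A, the 13.8 kcal/mol of electronic energy to distort partner B and the electronic interaction energy of -26.1 kcal/mol between them add up to the barrier of 5.3 kcal/mol in electronic energy above the separated molecules at B3LYP-D3(BJ)/def2-SVP in the gas phase. The climb from the complex comes out as a 13.8 kcal/mol barrier at PBE0-D3(BJ)/def2-TZVP//B3LYP-D3(BJ)/def2-SVP in the gas phase, in electronic energy, above the complex of the two partners. The blind forecast of 15.5 kcal/mol for the barrier in electronic energy above the complex of the two partners at PBE0-D3(BJ)/def2-TZVP//B3LYP-D3(BJ)/def2-SVP in the gas phase lies 1.7 kcal/mol over the calculated value and counts as a hit.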